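`FC(F)(F)/[CH:9]=[CH:7]/[CH:4]=[CH2:5].NC(=O)[CH:8]=[CH2:3]`

Six carbon atoms make up the ring in which everything happens: C5, C4, C7 and C9 of the diene `[CH2:5]=[CH:4]/[CH:7]=[CH:9]/C(F)(F)F`, and C8 and C3 of the acrylamide `[CH2:3]=[CH:8]C(N)=O`. Reading the drawn structures, C5-C8 forms and C9-C3 forms. C4-C7 rises to a double bond. C5-C4 drops to a single bond, and so do C7-C9 and C8-C3. The trifluoromethyl group sits on C9 and the amide group on C8. The product `NC(=O)[C@H]1CC=C[C@@H](C(F)(F)F)C1` is a cyclohexene that carries both groups. The transition state is endo, with the diene s-cis.

How high is the barrier of this one saddle point? And which of the several numbers that go by that name is meant? A convention comes before any figure: unless something else is named, an energy here is an electronic energy at ωB97M-V/def2-TZVP on geometries from B3LYP-D3(BJ)/def2-SVP in the gas phase, and a barrier is counted from the separated molecules. On that footing the calculation gives a barrier in electronic energy above the separated molecules at ωB97M-V/def2-TZVP//B3LYP-D3(BJ)/def2-SVP in the gas phase that comes to 17.2 kcal/mol.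

Now the kind of energy, one at a time. With the vibrations at rest counted in, the saddle point has a barrier in electronic energy with zero-point energy above the separated molecules at ωB97M-V/def2-TZVP//B3LYP-D3(BJ)/def2-SVP in the gas phase that comes to 19.1 kcal/mol. Next in line is a barrier in enthalpy above the separated molecules at ωB97M-V/def2-TZVP//B3LYP-D3(BJ)/def2-SVP in the gas phase that comes to 18.1 kcal/mol. The free energy is another matter, and here the computed value is a barrier in free energy (harmonic, 1 atm) above the separated molecules at ωB97M-V/def2-TZVP//B3LYP-D3(BJ)/def2-SVP in the gas phase that comes to 32.7 kcal/mol. How are the softest vibrations handled? With the other treatment the same step shows a barrier in free energy (low modes after Grimme, 1 atm) above the separated molecules at ωB97M-V/def2-TZVP//B3LYP-D3(BJ)/def2-SVP in the gas phase that comes to 33.4 kcal/mol. The standard state is the agreed concentration or pressure at which every species is taken to be present when a free energy is quoted. Moving that reference gives a barrier in free energy (low modes after Grimme, 1 M) above the separated molecules at ωB97M-V/def2-TZVP//B3LYP-D3(BJ)/def2-SVP in the gas phase that comes to 31.5 kcal/mol.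

From where is the climb counted? The two molecules can also meet in a complex ahead of the saddle point, and that complex is a starting point of its own. Seen from there, the step has a barrier in electronic energy above the complex of the two partners at ωB97M-V/def2-TZVP//B3LYP-D3(BJ)/def2-SVP in the gas phase that comes to 19.9 kcal/mol. In free energy the same starting point leads to a barrier in free energy (low modes after Grimme, 1 atm) above the complex of the two partners at ωB97M-V/def2-TZVP//B3LYP-D3(BJ)/def2-SVP in the gas phase that comes to 23.4 kcal/mol. How far apart do the two zeros lie on the geometry level itself? There, counted from the complex of the two partners the barrier in electronic energy at B3LYP-D3(BJ)/def2-SVP in the gas phase is 4.3 kcal/mol higher than counted from the separated molecules. One caution: in a basis of this size each partner borrows the other's basis functions once the two are close, which lowers the complex and the transition state by a few kcal/mol against the separated molecules (basis-set superposition).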